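`O=c1o[cH:3][c:2](C(F)(F)F)[cH:9][cH:8]1.O=[N+]([O-])c1ccc([C:6]#[CH:4])cc1>>O=C1O[C@H:3]2[C:2](C(F)(F)F)=[CH:9][C@@H:8]1[C:6](c1ccc([N+](=O)[O-])cc1)=[CH:4]2`

`C[c:2]1[cH:9][cH:8]c(=O)o[cH:3]1.O=[N+]([O-])c1ccc([C:6]#[CH:4])cc1>>C[C:2]1=[CH:9][C@H:8]2C(=O)O[C@@H:3]1[CH:4]=[C:6]2c1ccc([N+](=O)[O-])cc1`

The two reactions shown share their class: either one, taken from left to right as drawn, is a Diels-Alder reaction of a 2-pyrone with an alkyne.

The trifluoromethyl member and the methyl member have the same alkyne on the left-hand side: a terminal alkyne whose C4 carries hydrogen and whose C6 carries a para-nitrophenyl ring. Its partner in each is a pyrone, a ring of C3, C2, C9, C8, a carbonyl carbon and a ring oxygen; C3 is bonded to that oxygen and C8 to the carbonyl carbon. On the right-hand side of each member stands one molecule, a bridged lactone. It has two bonds that the left-hand side lacks: C8-C6 and C3-C4. C3 and C8 are now bridgeheads, linked by three bridges: the oxygen with the carbonyl carbon, C2 with C9, and C4 with C6. The double bonds drawn at C2-C3 and C8-C9 are gone: each drops to a single bond. C9-C2 rises to a double bond, and the triple bond C6-C4 is a double bond on the right-hand side. The one group changed is the substituent on C2: a trifluoromethyl group in the trifluoromethyl member, a methyl group in the methyl member. On the left-hand side it sits on a ring carbon whose bonds to C3 and C9 both change order, next to C3, one end of the new bond C3-C4. On the right-hand side it sits on C2 of the double bond C9-C2, attached to the bridgehead C3, with C9 between it and the bridgehead C8.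

Lower means more negative or less positive, and a lower member is named only where the two differ by more than 1.0 kcal/mol; the reaction energies compared are electronic ones, for the gas phase; structures are not part of the comparison: reactants and products are those optimised at B3LYP-D3(BJ)/def2-SVP for both levels; right-hand side less left-hand side, taken between the separate, relaxed molecules of the two sides: that is either member's reaction energy.

At B3LYP-D3(BJ)/def2-SVP, -38.1 kcal/mol is computed as the reaction energy of the trifluoromethyl member, -38.9 kcal/mol as that of the methyl member, 0.8 kcal/mol from each other: no lower member is named.

For the reaction energy at ωB97M-V/def2-TZVP the calculation returns -40.1 kcal/mol for the trifluoromethyl member and -41.2 kcal/mol for the methyl member; the difference comes to 1.1 kcal/mol, and the lower value belongs to the methyl member.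

The methyl member's reaction energy less the trifluoromethyl member's equals the energy of an exchange on paper, in which the methyl member's reaction runs forwards and the trifluoromethyl member's backwards.

From B3LYP-D3(BJ)/def2-SVP to ωB97M-V/def2-TZVP, -2.0 kcal/mol is the shift of the trifluoromethyl member's reaction energy and -2.3 kcal/mol that of the methyl member's; that takes the difference from -0.8 kcal/mol to -1.1 kcal/mol: a change of 0.3 kcal/mol.

In this class, where 533 pairs of 315 reactions are counted, a pair's difference changes by a median of 0.4 kcal/mol, against 1.9 kcal/mol for a reaction energy alone, both as sizes; in eight pairs out of ten the change is 0.9 kcal/mol or less; for the 414 pairs that can be ranked at B3LYP-D3(BJ)/def2-SVP, the ranking at ωB97M-V/def2-TZVP is the same in 391, reversed in none and too close to call in 23; the pairs counted for the class include this pair.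

Given a further pair from this class, take the difference at ωB97M-V/def2-TZVP to be its value at B3LYP-D3(BJ)/def2-SVP: within 0.9 kcal/mol of that value eight times out of ten; the lower member stays the lower in 391 of 414 pairs that can be ranked; for a single reaction energy the median shift is 1.9 kcal/mol: at least twice a difference's 0.4 kcal/mol; the counts compare one setting with the other and give no verdict on either level.

The rule, applied to this pair, misses by 0.3 kcal/mol, within the 0.9 kcal/mol allowed; no ranking can be given at B3LYP-D3(BJ)/def2-SVP; at ωB97M-V/def2-TZVP the methyl member is the lower.

How often such an estimate holds was counted on some computed cases of the class; for further cases it may hold less often.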